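Before trusting any number, look at what stands at the reactant end, where every bond is still as drawn. There are two partners. One is `[OH-:6]`, an anion whose only heavy atom is O6. The other is `C[CH2:7][S+:1](C)C`, a cation in which S1 carries the positive charge and three carbon groups: two methyl groups and an ethyl group, joined through the methylene carbon C7. The products are `C[CH2:7][OH:6]` and `C[S:1]C`. Reading one side against the other leaves two bonds to follow. O6-C7 forms. C7-S1 breaks. The formal charges of the two partners cancel, and both products are drawn neutral.

That much the drawings give. What do they leave open? How high is the climb? Where along the way does the transition state lie? How far has each of the two bonds come at a given point? And does the path pass through anything between the two ends?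

A sceptic needs conventions before numbers. On the bonds, bond orders are Wiberg bond orders in the IAO basis. On the energies, energies are given in electronic energy at B3LYP-D3(BJ)/ma-def2-SVP (with p functions on hydrogen) in a conductor-like polarizable continuum model of acetonitrile, unless something else is named, and a barrier is counted from the complex of the two partners; the geometries were optimised in that medium too.

Start with the shape of the path. How many summits are there to search for? In the calculation, the path has a single stage. Where is the summit? Its place is computed: the transition state lies at 37% of the stretch of the path in which the bonds change. What does that place say about the bonds? Here judged by how far the bond changes have come, the transition state is early.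

Now the height. The optimised saddle point stands at a barrier of 17.8 kcal/mol in electronic energy above the complex of the two partners at B3LYP-D3(BJ)/ma-def2-SVP (with p functions on hydrogen) in a conductor-like polarizable continuum model of acetonitrile. One functional is one opinion. What does a second one say on the same geometry? It returns a barrier of 20.8 kcal/mol in electronic energy above the complex of the two partners at ωB97M-V/def2-TZVP//B3LYP-D3(BJ)/ma-def2-SVP (with p functions on hydrogen) in a conductor-like polarizable continuum model of acetonitrile.

Next, the atoms themselves. The thing to look at now is C7, held between O6 on one hand and S1 on the other. How long are its two contacts, and what bond order does each carry? 50% into the stretch of the path in which the bonds change, the electronic energy at B3LYP-D3(BJ)/ma-def2-SVP (with p functions on hydrogen) in a conductor-like polarizable continuum model of acetonitrile stands at 15.9 kcal/mol above the complex of the two partners; O6-C7 is 2.09 Å long (bond order 0.46), C7-S1 is 2.36 Å long (0.38).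

How does each bond get on by its own measure? For the new bond, O6-C7 reaches half of its change at 53% of the stretch of the path in which the bonds change. For the old one, C7-S1 reaches half of its change at 42% of that stretch.

What remains is the product end. There the questions are whether anything still joins S1 to C7, what O6-C7 has become, and where the energy stands against the starting complex. 96% into the stretch of the path in which the bonds change, the electronic energy at B3LYP-D3(BJ)/ma-def2-SVP (with p functions on hydrogen) in a conductor-like polarizable continuum model of acetonitrile stands at 15.6 kcal/mol below the complex of the two partners; O6-C7 is 1.58 Å long (bond order 0.88), C7-S1 is 2.76 Å long (0.04).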